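In `[H]/N=[CH:2]\[C:5](=C)/[CH:9]=[N:8]/N>>[H]/N=[CH:2]\[N:8](N)[CH:9]=[C:5]=C`, C2-N8 is the bond to be made and C5-C2 the bond to be broken. Carbon C2, with the nitrogen doubly bonded to it, leaves C5 and ends up on N8, which keeps its amino nitrogen. C5-C9 rises to a double bond and C9-N8 drops to a single bond, and the drawn product has C9, C5 and the terminal methylene carbon in a row, joined by two double bonds. One molecule goes in and one comes out, with the same atoms.

The saddle point of this step was located at B3LYP-D3(BJ)/def2-SVP in the gas phase, and there the reacting atoms C2, C5, C9 and N8 form a ring of four atoms. The minima on both sides come from that level too, and every other level named below is a single point on those structures. Two questions are open. How high is the barrier, and what separates the two ends of the path? And how far do those numbers differ from level to level?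

What follows is electronic energy at B3LYP-D3(BJ)/def2-SVP in the gas phase wherever nothing else is named, with each barrier counted from the minimum at the reactant end of the path. The step has a 78.3 kcal/mol barrier in electronic energy above the minimum at the reactant end of the path at B3LYP-D3(BJ)/def2-SVP in the gas phase. Between its two ends the calculation finds a reaction energy of 23.3 kcal/mol in electronic energy between the minima at the two ends of the path at B3LYP-D3(BJ)/def2-SVP in the gas phase.

The next level keeps the basis set and removes the dispersion term: B3LYP/def2-SVP. The step now shows a 78.0 kcal/mol barrier in electronic energy above the minimum at the reactant end of the path at B3LYP/def2-SVP//B3LYP-D3(BJ)/def2-SVP in the gas phase. Its two ends are separated by a reaction energy of 23.2 kcal/mol in electronic energy between the minima at the two ends of the path at B3LYP/def2-SVP//B3LYP-D3(BJ)/def2-SVP in the gas phase. How far does the dispersion term move the barrier? At B3LYP-D3(BJ)/def2-SVP, in electronic energy, the D3(BJ) dispersion term moves the barrier, counted from the minimum at the reactant end of the path, by 0.3 kcal/mol, which counts as about the same.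

Two levels remain, and each replaces both the functional and the basis set. Take M06-2X/def2-TZVP next. A single point on the structures above yields a 79.8 kcal/mol barrier in electronic energy above the minimum at the reactant end of the path at M06-2X/def2-TZVP//B3LYP-D3(BJ)/def2-SVP in the gas phase. The two minima are separated by a reaction energy of 20.6 kcal/mol in electronic energy between the minima at the two ends of the path at M06-2X/def2-TZVP//B3LYP-D3(BJ)/def2-SVP in the gas phase. What is the shift against the geometry's own level? In electronic energy in the gas phase, the change from B3LYP-D3(BJ)/def2-SVP to M06-2X/def2-TZVP//B3LYP-D3(BJ)/def2-SVP raises the barrier, counted from the minimum at the reactant end of the path, by 1.5 kcal/mol.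

The remaining level is ωB97M-V/def2-TZVP. Here the calculation arrives at a 79.7 kcal/mol barrier in electronic energy above the minimum at the reactant end of the path at ωB97M-V/def2-TZVP//B3LYP-D3(BJ)/def2-SVP in the gas phase. For the two ends of the path it has a reaction energy of 21.9 kcal/mol in electronic energy between the minima at the two ends of the path at ωB97M-V/def2-TZVP//B3LYP-D3(BJ)/def2-SVP in the gas phase. The same question applies to this level as well. In electronic energy in the gas phase, the change from B3LYP-D3(BJ)/def2-SVP to ωB97M-V/def2-TZVP//B3LYP-D3(BJ)/def2-SVP raises the barrier, counted from the minimum at the reactant end of the path, by 1.4 kcal/mol.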